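In `c1ccc([CH:1]=[N+:2]=[N-:3])cc1.C1COC([C:7]#[CH:6])O1>>c1ccc([C@@H:1]2[N:2]=[N:3][C:7](C3OCCO3)=[CH:6]2)cc1`, two bonds have to be made, C1-C6 and N3-C7, and as drawn no bond between two atoms has to be broken outright. Besides these, C1-N2 drops to a single bond. C6-C7 is drawn triple in `C#CC1OCCO1` and double in `C1=C(C2OCCO2)N=N[C@H]1c1ccccc1`.

C1 is the carbon of `[N-:3]=[N+:2]=[CH:1]c1ccccc1` that carries the phenyl ring, and N3 is the terminal nitrogen of that chain. C6 is the terminal alkyne carbon of `[CH:6]#[C:7]C1OCCO1`, and C7 is the alkyne carbon that carries the five-membered ring with two oxygens. The chain of C1, N2 and N3 is bound at both ends to the two alkyne carbons, and a five-membered ring of C1, N2, N3, C7 and C6 stands in the product.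

As drawn, from left to right, this step is a 1,3-dipolar cycloaddition of a diazo compound to an alkyne.

At the saddle point, the reacting atoms form a ring of five atoms. The saddle point and the minima on both sides were optimised at B3LYP-D3(BJ)/def2-SVP, and every other level here is a single point on those geometries. How high is the barrier at the geometry's own level, and what does each of the other levels give for it?

Unless the sentence names something else, read every energy as electronic energy at B3LYP-D3(BJ)/def2-SVP in the gas phase and every barrier as measured from the complex of the two partners. For the step itself, the calculation arrives at a barrier of 18.4 kcal/mol above the complex of the two partners, in electronic energy at B3LYP-D3(BJ)/def2-SVP in the gas phase. The next single point keeps the functional and takes another basis set, which yields a barrier of 18.6 kcal/mol above the complex of the two partners, in electronic energy at B3LYP-D3(BJ)/def2-TZVP//B3LYP-D3(BJ)/def2-SVP in the gas phase. A different functional with its own basis set brings a barrier of 20.2 kcal/mol above the complex of the two partners, in electronic energy at M06-2X/6-311+G(d,p)//B3LYP-D3(BJ)/def2-SVP in the gas phase. The remaining level in the series comes out with a barrier of 16.9 kcal/mol above the complex of the two partners, in electronic energy at PBE0-D3(BJ)/def2-TZVP//B3LYP-D3(BJ)/def2-SVP in the gas phase.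

What separates the two ends of the path, level by level? At the geometry's own level, the calculation has a reaction energy of -44.4 kcal/mol between the minima at the two ends of the path, in electronic energy at B3LYP-D3(BJ)/def2-SVP in the gas phase. The single point with the other basis set yields a reaction energy of -41.6 kcal/mol between the minima at the two ends of the path, in electronic energy at B3LYP-D3(BJ)/def2-TZVP//B3LYP-D3(BJ)/def2-SVP in the gas phase. Next comes a reaction energy of -46.4 kcal/mol between the minima at the two ends of the path, in electronic energy at M06-2X/6-311+G(d,p)//B3LYP-D3(BJ)/def2-SVP in the gas phase. The series closes with a reaction energy of -52.2 kcal/mol between the minima at the two ends of the path, in electronic energy at PBE0-D3(BJ)/def2-TZVP//B3LYP-D3(BJ)/def2-SVP in the gas phase.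

How far does each single-point barrier lie from the value at the geometry's own level? Taking the levels in the same sequence, with B3LYP-D3(BJ)/def2-SVP as the reference, B3LYP-D3(BJ)/def2-TZVP//B3LYP-D3(BJ)/def2-SVP moves the barrier, counted from the complex of the two partners, by no more than 0.2 kcal/mol, in electronic energy in the gas phase: the two values count as about the same. Next, with B3LYP-D3(BJ)/def2-SVP as the reference, M06-2X/6-311+G(d,p)//B3LYP-D3(BJ)/def2-SVP gives a barrier, counted from the complex of the two partners, that is 1.8 kcal/mol higher, in electronic energy in the gas phase. Finally, with B3LYP-D3(BJ)/def2-SVP as the reference, PBE0-D3(BJ)/def2-TZVP//B3LYP-D3(BJ)/def2-SVP gives a barrier, counted from the complex of the two partners, that is 1.5 kcal/mol lower, in electronic energy in the gas phase.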